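The bonds at stake in `C/[CH:3]=[C:6](O)/[CH:1]=[N:4]\O>>C[CH:3]1[N:4](O)[CH:1]=[C:6]1O` are C3-N4, which has to be made, and the three bonds of the chain that links those two atoms, C6-C3, C6-C1 and C1-N4. Steps of two public data sets, computed anew, with the same pattern of forming, breaking and order-changing bonds between the same elements make up its class.

The reactant is an open chain of four reacting atoms with two double bonds in it. C3 is doubly bonded to C6, C6 is singly bonded to C1, and C1 is doubly bonded to N4. The C1-N4 end is an oxime: N4 bears a hydroxyl group, and C1 bears one hydrogen. C6 bears a second hydroxyl group, and this carbon is the enol carbon of the C6-C3 double bond. C3, at the far end of the chain, bears a methyl group and one hydrogen. C3 and N4 are the two termini, and in the reactant they share no bond. Neither structure carries a formal charge, and no hydrogen changes its place between them.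

In the step, C3-N4 forms, and this is the one new connection between atoms. C6-C3 drops to a single bond. C6-C1 rises to a double bond. C1-N4 drops to a single bond. No bond breaks outright, and the methyl group and both hydroxyl groups stay on the atoms that held them. The product is a four-membered ring of C3, N4, C1 and C6, three carbons and one nitrogen, whose one double bond joins C1 and C6; N4 is now a ring nitrogen with its hydroxyl group, and C3 is a ring carbon with four single bonds.

Geometries from B3LYP-D3(BJ)/def2-SVP; on them electronic energies in the gas phase, barriers from the minimum at the reactant end of the path.

-0.7 kcal/mol: by so much this step's barrier moves from B3LYP/def2-SVP, 61.1 kcal/mol, to B3LYP-D3(BJ)/def2-SVP, 60.4 kcal/mol.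

The class's own record, 261 steps computed alike: a median move of -0.1 kcal/mol, eight of ten from -0.7 kcal/mol to +0.4 kcal/mol: this step lies at the lower edge of that span.

The class's median move, -0.1 kcal/mol, is small: what counts on a next step of this class computed alike is the allowance: the barrier at B3LYP/def2-SVP with the median added came within 0.6 kcal/mol of the barrier at B3LYP-D3(BJ)/def2-SVP in eight of ten or more of these steps.

On this step itself 61.1 kcal/mol with the median added gives 61.0 kcal/mol, 0.6 kcal/mol from the 60.4 kcal/mol at B3LYP-D3(BJ)/def2-SVP: within that allowance; with nothing added the two barriers lie 0.7 kcal/mol apart; this step is itself among the 261 steps counted.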